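Two bonds have to be made in `C[CH:2]=[C:5]=O.CCC(C)=[C:3]=[O:1]>>CC/C(C)=[C:3]1\[C@H:2](C)[C:5](=O)[O:1]1`: C2-C3 and C5-O1. Of the bonds already present, C2-C5 drops to a single bond and C3-O1 drops to a single bond. Both reactants are ketenes, each a chain of three atoms joined by two double bonds. In the methyl-substituted ketene `C[CH:2]=[C:5]=O`, the chain runs from C2 through C5 to an unlabelled oxygen, and C2 carries a methyl group and one hydrogen. In the ketene `CCC(C)=[C:3]=[O:1]`, the chain starts at an unlabelled carbon bearing a methyl group and an ethyl group, and it runs through C3 to O1.

The two partners therefore contribute different pairs of atoms. One gives its substituted end carbon C2 and its middle carbon C5; the other gives its middle carbon C3 and its oxygen O1. Joined by C2-C3 and C5-O1, these atoms close a four-membered ring in `CC/C(C)=[C:3]1/[O:1][C:5](=O)[C@H:2]1C`, and the ring reads C3, C2, C5, O1 in sequence. No atom is lost. The unlabelled oxygen stays on C5 as a carbonyl group, which makes the ring a lactone. O1 now links two carbons, C5 on one side and C3 on the other. C3 keeps a double bond, exocyclic as drawn, to the carbon with the methyl and ethyl groups. C2 is a ring carbon with a hydrogen and a methyl group, and the product as drawn has a defined configuration there and a defined geometry at the exocyclic double bond.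

The calculation treats all of this as one step, with a single saddle point between the complex of the two partners and the product. How high does that saddle point stand?

No structure was relaxed in a solvent: each number there rests on single points at the gas-phase geometries and is set against the gas phase; energies are electronic, at B3LYP-D3(BJ)/def2-SVP, the barrier counted from the complex of the two partners; 0.5 kcal/mol or less counts as about the same. The calculation finds for this step a barrier of 22.5 kcal/mol in the gas phase. The conductor-like model lowers the barrier by 6.6 kcal/mol in acetonitrile and lowers it by 3.4 kcal/mol in toluene. SMD lowers the barrier by 6.3 kcal/mol in acetonitrile and lowers it by 2.6 kcal/mol in toluene. Between the conductor-like model and SMD the barrier differs most for toluene: by 0.8 kcal/mol, SMD's being the higher. Charges are IAO charges. As drawn, the labelled atoms are C2, the substituted end carbon of one ketene, C5, the middle carbon of that ketene, C3, the middle carbon of the other ketene, and O1, the oxygen of that other ketene; at these atoms C2-C3 and C5-O1 form, and C2-C5 and C3-O1 each drop to a single bond. The labelled atoms bear about as much charge, whatever its sign, at the transition state as at the reactant end of the path. In every 100 steps computed alike whose labelled atoms bear about as much charge, signs aside, at the transition state, acetonitrile in the conductor-like model lowers the barrier in 51, raises it in 16 and leaves it about the same in 33: this step belongs to the 51 with the lower barrier; in SMD acetonitrile lowers this step's barrier.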